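Let us put the reaction on the board: `N#[C:6][CH:5]=[C:2]=[CH2:8].O[NH2:4]>>[CH3:8][C:2]#[CH:5].N#[C:6][NH:4]O`. On the left, C5 carries the cyano group, whose carbon is C6, and one hydrogen. C5 is joined by a double bond to C2, which bears no hydrogen, and C2 is joined by a second double bond to the methylene end C8. In the other partner, N4 carries a hydroxyl group and two hydrogens, and H4 is the one of those two that we follow. As drawn, nothing links C8 to H4, and nothing links N4 to C6.

On the right, the cyano group stands on N4, which keeps its hydroxyl group and its other hydrogen. C8 has become a methyl carbon holding the former H4, and C2 and C5 share a triple bond. So two bonds form, C8-H4 and N4-C6, and two break, H4-N4 and C5-C6. C8-C2 drops to a single bond. The cyano group travels from C5 to N4, and H4 travels from N4 to C8. Going round the atoms C8, H4, N4, C6, C5 and C2, we count the ring of six atoms that the transition state has in the calculation.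

Two conventions go on the board before we walk the path. Bond orders are Wiberg bond orders in the IAO basis. The level is B3LYP-D3(BJ)/def2-SVP in the gas phase and the energies are given in electronic energy, unless something else is named; a barrier is counted from the complex of the two partners.

Our eyes go to N4 and C6, and then to C8 and H4. At 24% of the stretch of the path in which the bonds change the electronic energy at B3LYP-D3(BJ)/def2-SVP in the gas phase is 25.1 kcal/mol above the complex of the two partners, with C8-H4 at 2.12 Å (bond order 0.02), N4-C6 at 1.80 Å (0.44), H4-N4 at 1.02 Å (0.87), C5-C6 at 1.47 Å (1.02).

Where does the transition state lie? The transition state comes at 55% of the stretch of the path in which the bonds change. And how does it stand when we judge by the bonds themselves? Judged by how far the bond changes have come, the transition state is central. How high does it stand? The climb comes to a barrier of 64.9 kcal/mol in electronic energy above the complex of the two partners at B3LYP-D3(BJ)/def2-SVP in the gas phase, and beside it stands a barrier of 74.6 kcal/mol in electronic energy above the complex of the two partners at ωB97M-V/def2-TZVP//B3LYP-D3(BJ)/def2-SVP in the gas phase.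

Along the path the bonds change in one stage. Do H4-N4 and C8-H4, the two bonds at H4, change together or one after the other? Along the path H4-N4 and C8-H4 change together. And the two bonds at C6, N4-C6 and C5-C6? Along the path N4-C6 changes before C5-C6. How do C5-C6 and H4-N4 compare? Along the path C5-C6 lags behind H4-N4.

Now we look at C5-C6, the bond that the cyano group gives up, and at H4-N4. At 98% of the stretch of the path in which the bonds change the electronic energy at B3LYP-D3(BJ)/def2-SVP in the gas phase is 37.4 kcal/mol above the complex of the two partners, with C8-H4 at 1.10 Å (bond order 0.91), N4-C6 at 1.36 Å (1.13), H4-N4 at 2.30 Å (0.01), C5-C6 at 2.19 Å (0.14). At 98% of that stretch the path is not yet at its end: the energy there lies 23.9 kcal/mol above the minimum at the product end of the path. The calculation gives a reaction energy of 13.5 kcal/mol in electronic energy between the minima at the two ends of the path at B3LYP-D3(BJ)/def2-SVP in the gas phase.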